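Which groups sit on or next to the reacting atoms of `C[C:1]#[N+:8][S-:5].CO[C:6]1=[CH:9]CCCC1=O>>CO[C@:6]12C(=O)CCC[C@H:9]1[S:5][N:8]=[C:1]2C`? As drawn, from left to right, this step is a 1,3-dipolar cycloaddition of a nitrile sulfide to an alkene.

What does the nitrile sulfide bring? A methyl group sits on C1, and a triple bond joins C1 to N8. N8 carries a positive formal charge, and S5, bonded to N8 at the other end of the chain, carries a negative one.

What does the alkene bring? Its double bond joins C6 and C9 inside a six-membered ring. C6 bears a methoxy group and is bonded to the ketone carbon of that ring. C9 bears one hydrogen and is bonded to a ring methylene carbon.

Which bonds change? C1-C6 forms, and S5-C9 forms. C6-C9 drops to a single bond. C1-N8 is drawn as a double bond in the product.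

What does the product look like? The atoms C1, C6, C9, S5 and N8 make up a new five-membered ring, and it shares the C6-C9 bond with the six-membered ring. C6 is now bonded to one oxygen and three carbons. The product carries no formal charges. It is drawn with a defined configuration at C6 and at C9.

The geometries are those optimised in the gas phase, and a solvent model enters by single-point energies on them; the zero of every barrier is the separated molecules; barriers are told in electronic energy, at B3LYP-D3(BJ)/def2-SVP. This step has a barrier of 4.9 kcal/mol in the gas phase and one of 11.0 kcal/mol in a conductor-like polarizable continuum model of acetonitrile: the change of medium shifts the barrier by +6.1 kcal/mol. Taking the 570 counted steps of the class together, the median of the shifts is +2.6 kcal/mol, and +1.7 kcal/mol to +4.4 kcal/mol is the span of eight in ten; this step belongs to those counted and lies above that span. Turning to a further step of this class, the barrier in the conductor-like model of acetonitrile is estimated as the one in the gas phase plus 2.6 kcal/mol; the margin that goes with the estimate is 1.8 kcal/mol, the farthest that the span runs from its median; the margin tells how well the one medium's barrier can stand in for the other's, nothing on the continuum model's accuracy; more than half of the median shift is margin here (1.8 kcal/mol of 2.6 kcal/mol): the direction carries to a further step, the size much less so. Worked through for this step, 4.9 kcal/mol plus 2.6 kcal/mol equals 7.5 kcal/mol, beside 11.0 kcal/mol computed in the conductor-like model of acetonitrile, a distance of 3.5 kcal/mol, outside the margin; without the 2.6 kcal/mol of the rule the gap is 6.1 kcal/mol.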